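What are the barrier, the lengths of the changing bonds at the transition state and the position of that transition state on the path for the step `Fc1cccc([C@@H:5]([CH:3]=[CH2:9])[O:7][C:2](C(F)(F)F)=[NH:1])c1>>Fc1cccc(/[CH:5]=[CH:3]\[CH2:9][NH:1][C:2](C(F)(F)F)=[O:7])c1`?

On seeing the structures, the forecaster thought of the driving force. The forecaster reasoned that the change of an imidate into an amide and a new double bond next to the ring would make the step strongly exergonic. 

The step drawn here, read from left to right, is a [3,3]-sigmatropic rearrangement of an allylic imidate to an amide (the Overman type). 

The structures show what has to change. In the reactant the chain N1, C2, O7, C5, C3, C9 runs from the imidate nitrogen through the imidate carbon and the oxygen to the benzylic carbon and on to the two alkene carbons. C2 bears the trifluoromethyl group, and C5 bears the fluorophenyl ring and is a stereocentre. N1-C9 forms and O7-C5 breaks. C3-C9 drops to a single bond and C5-C3 rises to a double bond. C2-O7 rises to a double bond and N1-C2 drops to a single bond. The reactant has two double bonds in the chain, N1-C2 and C3-C9, and the product has its two at C2-O7 and C5-C3. The two ends of the chain, N1 and C9, are joined in the product, and C5 ends up as an alkene carbon on the ring.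

The forecaster reasoned that the trifluoromethyl group on C2 would polarise the system and weaken O7-C5 toward heterolysis. The fluorophenyl ring on C5 should stabilise positive charge there during the lengthening of O7-C5. The forecaster pictured a dissociative transition state, and it expected a stretched O7-C5 with N1-C9 still only partly made. It guessed a distance for each of the two bonds from this picture. The forecaster concluded that the strong driving force would place the transition state early. The forecaster reasoned its way to a figure for the barrier from the type of rearrangement alone.

Now the calculation. The level is PBE0-D3(BJ)/def2-TZVP//B3LYP-D3(BJ)/def2-SVP in the gas phase, the energies are given in free energy (low modes after Grimme, 1 atm) and a barrier is counted from the reactant at its lowest located minimum, unless something else is named. The energy of the whole step comes first: the calculation gives a -18.7 kcal/mol reaction energy in free energy (low modes after Grimme, 1 atm) between the reactant and the product, each at its lowest located minimum at PBE0-D3(BJ)/def2-TZVP//B3LYP-D3(BJ)/def2-SVP in the gas phase. For the climb to the saddle point it has a 34.1 kcal/mol barrier in free energy (low modes after Grimme, 1 atm) above the reactant at its lowest located minimum at PBE0-D3(BJ)/def2-TZVP//B3LYP-D3(BJ)/def2-SVP in the gas phase. The blind forecast of 28.0 kcal/mol for the barrier in free energy (low modes after Grimme, 1 atm) above the reactant at its lowest located minimum at PBE0-D3(BJ)/def2-TZVP//B3LYP-D3(BJ)/def2-SVP in the gas phase turned out 6.1 kcal/mol too low.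

The reacting atoms form a ring of six atoms at the transition state, in the chair form. This saddle point has a single imaginary frequency of 332i cm-1. N1-C9 makes up 52% of the stretching of the two forming and breaking bonds in the imaginary mode, and O7-C5 makes up 48% of the stretching of the two forming and breaking bonds in the imaginary mode.

The new bond comes next. The path ends with N1-C9 measuring 1.45 Å at the product end of the path. The optimised structure shows N1-C9 measuring 2.31 Å at the transition state. The forecast of 2.25 Å for N1-C9 turned out 0.06 Å too short, which counts as a hit.

The breaking bond starts the path with O7-C5 measuring 1.45 Å at the reactant end of the path. The saddle point has O7-C5 measuring 2.04 Å at the transition state. The forecast of 2.05 Å for O7-C5 turned out 0.01 Å too long, which counts as a hit.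

Bonds orders are the remaining evidence. The bond orders are of Wiberg's kind, in the IAO basis and the charges are IAO charges, at B3LYP-D3(BJ)/def2-SVP. The saddle point carries an N1-C9 bond order of 0.24 at the transition state and an O7-C5 bond order of 0.32. Within the ring the calculation also has a C2-O7 bond order of 1.38 and a C5-C3 bond order of 1.34. Beside them stand an N1-C2 bond order of 1.57 and a C3-C9 bond order of 1.58. Along the path the bonds change in one stage. N1-C9 has made 25% of its change in bond order at the transition state, and O7-C5 has made 63% of its change in bond order. On average the two forming and breaking bonds stand at 44% of their change in bond order, with a synchronicity of 0.56 at the transition state.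

The blind forecast that the transition state would be early does not hold: the saddle point is central.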